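Which groups stand on the reacting atoms of `C/[N:8]=[N+:1](\C)[N-:6]C1CC1.C1C[CH:4]=[CH:7]O1>>C[N:8]1[N:1](C)[N:6](C2CC2)[C@@H:4]2CCO[C@H:7]12`? The step drawn here, read from left to right, is a 1,3-dipolar cycloaddition of an azimine to an alkene.

What does the azimine `C/[N:8]=[N+:1](\C)[N-:6]C1CC1` carry? Its three nitrogens form a chain. N8 bears a methyl group and is double-bonded to N1, which bears a second methyl group and the positive charge. N6 bears a cyclopropyl group and the negative charge.

What does the alkene `[CH:4]1=[CH:7]OCC1` carry? C4 and C7 are the two carbons of its double bond, and each bears one hydrogen. Both belong to a ring of five atoms: C7 is bonded to the ring oxygen, C4 to a methylene group.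

Which bonds are new in the product `C[N:8]1[C@H:7]2OCC[C@H:4]2[N:6](C2CC2)[N:1]1C`? N8-C7 forms and N6-C4 forms. A ring of five atoms closes through N8, N1, N6, C4 and C7, and it shares the carbons C4 and C7 with the oxygen ring.

Which bonds are gone? No bond breaks. N8-N1 drops to a single bond, and C7-C4 drops to a single bond. The product carries no formal charge.

What stands at the two carbons in the product? C7 bears the ring oxygen and N8, C4 bears N6 and the methylene group, and both are drawn as stereocentres.

A reaction energy is the difference between the separate, relaxed molecules of the two sides; one set of geometries, optimised at B3LYP-D3(BJ)/def2-SVP, serves both levels; electronic energies in the gas phase are used throughout. At B3LYP-D3(BJ)/def2-SVP this step's reaction energy is -37.8 kcal/mol; at ωB97M-V/def2-TZVP it is -41.1 kcal/mol; that is a shift of -3.3 kcal/mol. Among the 232 steps counted for this class, the shift has its median at -1.5 kcal/mol; -2.9 kcal/mol to -0.2 kcal/mol holds eight of ten; this step, one of those counted, lies under that span. As to a further step of the class, the reaction energy at ωB97M-V/def2-TZVP is estimated as the one at B3LYP-D3(BJ)/def2-SVP less 1.5 kcal/mol, with a margin of 1.4 kcal/mol, that span's farthest reach from its median; such a margin covers the move from one level to the other and says nothing of the error left at the second. This step by the rule: -37.8 kcal/mol less 1.5 kcal/mol comes to -39.3 kcal/mol, where ωB97M-V/def2-TZVP gives -41.1 kcal/mol, 1.8 kcal/mol away, outside the margin.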